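Let us start with what is drawn. Propene, `C[CH:9]=[CH2:8]`, has a methyl group on C9, while C8 is the bare methylene end of the double bond. The other molecule, `O=[C:5]1CN[CH2:3]1`, is a ring of four atoms as drawn: C5 is the carbonyl carbon, C3 is a methylene group bonded to C5 on one side and to the nitrogen on the other. The product `C[CH:9]1[CH2:8][C:5](=O)CN[CH2:3]1` is a ring of six atoms as drawn, with the two alkene carbons set between C3 and C5.

So we can read off the changes. C3-C5 breaks. C9-C3 forms, which puts the methyl-bearing carbon next to the methylene group on nitrogen. C8-C5 forms, which puts the methylene end next to the carbonyl carbon. C9-C8 drops to a single bond. At the saddle point the reacting atoms C3, C5, C8 and C9 form a ring of four atoms.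

Before we write any energy on the board, we fix the convention: the level is B3LYP-D3(BJ)/def2-SVP in the gas phase and the energies are given in electronic energy, unless something else is named; a barrier is counted from the separated molecules. That is also the level at which the saddle point and the minima on both sides were optimised; every other level is a single point on those geometries.

What is open, then? How high is the barrier of this insertion? And by how much does the number differ when we keep the geometries and change the level?

We take the shifts before the barriers. With the same basis set, in electronic energy in the gas phase, the change from B3LYP-D3(BJ)/def2-SVP to B3LYP/def2-SVP//B3LYP-D3(BJ)/def2-SVP raises the barrier, counted from the separated molecules, by 6.9 kcal/mol. Turning to the third level, in electronic energy in the gas phase, the change from B3LYP-D3(BJ)/def2-SVP to ωB97M-V/def2-TZVP//B3LYP-D3(BJ)/def2-SVP raises the barrier, counted from the separated molecules, by 4.2 kcal/mol.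

Now the barriers themselves, in the same order of levels: on the geometries optimised at B3LYP-D3(BJ)/def2-SVP, the saddle point's and those of the minima on both sides, the barrier in electronic energy above the separated molecules in the gas phase comes to 46.9 kcal/mol at B3LYP-D3(BJ)/def2-SVP, 53.8 kcal/mol at B3LYP/def2-SVP and 51.1 kcal/mol at ωB97M-V/def2-TZVP.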